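Let us start with what stands on the board. The reactant is `Fc1ccccc1/[CH:5]=[CH:4]/[CH2:6][O:1][CH:7]=[CH2:8]`. O1 sits between two carbon fragments. On one side it carries a vinyl group, C7 doubly bonded to the terminal methylene C8. On the other side it is bonded to the methylene C6, which leads on to the double bond between C4 and C5. C5 bears the fluorophenyl ring, with the fluorine ortho to the point of attachment. The product is `Fc1ccccc1[C@H:5]([CH2:8][CH:7]=[O:1])[CH:4]=[CH2:6]`. Reading one against the other, C8-C5 forms and O1-C6 breaks. C7-O1 rises to a double bond, so C7 ends as an aldehyde carbon. C6-C4 rises to a double bond as well, which leaves a terminal vinyl group on C5. C8-C7 drops to a single bond, and C4-C5 drops to a single bond. The reacting atoms make a ring of six at the transition state, and the shape we follow here is the boat.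

What would one say from the structures alone? The forecaster reasoned that a cyclic shift of six atoms should link reactant and product directly, so it expected a single stage with no intermediate. The forecaster argued that the lone pairs on oxygen would help the carbon-oxygen bond to go as the carbonyl develops, and that the aryl group would steady whatever character builds on C5. The forecaster concluded that the breaking bond would run ahead of the forming one. The transition state was expected to be central. For the height, the forecaster thought that a boat should cost somewhat more than a chair, and it guessed its barrier from that.

Now we walk the path, and we need two conventions. For the energies: unless something else is named, an energy here is an electronic energy at B3LYP-D3(BJ)/def2-SVP in the gas phase, and a barrier is counted from the minimum at the reactant end of the path. For the bonds: by bond order is meant the Wiberg bond order in the IAO basis, by charge the IAO charge.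

We look at the two ends of the six-atom chain and at the link from oxygen to the methylene. 1% into the stretch of the path in which the bonds change, the electronic energy at B3LYP-D3(BJ)/def2-SVP in the gas phase stands at 15.4 kcal/mol above the minimum at the reactant end of the path; C8-C5 is 2.75 Å long (bond order 0.03), O1-C6 is 1.50 Å long (0.86).

Where does the top lie? In the calculation, the transition state comes at 42% of the stretch of the path in which the bonds change. The climb to it comes out as a 30.0 kcal/mol barrier in electronic energy above the minimum at the reactant end of the path at B3LYP-D3(BJ)/def2-SVP in the gas phase. On the same geometry the second method gives a 36.8 kcal/mol barrier in electronic energy above the minimum at the reactant end of the path at ωB97M-V/def2-TZVP//B3LYP-D3(BJ)/def2-SVP in the gas phase. As to the height, the blind forecast of 30.0 kcal/mol for the barrier in electronic energy above the minimum at the reactant end of the path at B3LYP-D3(BJ)/def2-SVP in the gas phase was exactly right, which counts as a hit. On the place of the saddle point among the bond changes: the blind forecast that the transition state would be central holds: judged by how far the bond changes have come, the transition state is central.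

Which of the two bonds moves when? O1-C6 reaches half of its change at 32% of the stretch of the path in which the bonds change, and C8-C5 reaches half of its change at 61% of that stretch. The blind forecast that O1-C6 would change before C8-C5 along the path holds: along the path O1-C6 changes before C8-C5.

Next we go to the product end and look at the same two distances again. 96% into the stretch of the path in which the bonds change, the electronic energy at B3LYP-D3(BJ)/def2-SVP in the gas phase stands at 7.8 kcal/mol above the minimum at the reactant end of the path; C8-C5 is 1.76 Å long (bond order 0.85), O1-C6 is 2.52 Å long (0.02).

What remains is the overall form of the path. The blind forecast that the path would run in one stage holds: the path runs in one stage.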